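I start at the reactant end, with every bond still as drawn. The molecule is `N[C:7]1=[C:8](O)C[O:4][C:3]1=O`. I read it slowly. It is a ring of five atoms. C7 carries the amino group. C8 carries the hydroxyl group. C7 and C8 share the ring's double bond. From C8 the ring goes on through a methylene carbon to O4, then to C3, and C3 goes back to C7. C3 also carries the carbonyl oxygen.

Now the product, `N[C:7](=[C:3]=O)[C:8]1(O)C[O:4]1`. I compare atom by atom. O4 is still on the methylene carbon. It has let go of C3 and holds C8. So C3-O4 breaks. And C8-O4 forms. That new bond closes a ring of three atoms: C8, the methylene carbon, O4. The five-membered ring is gone. C3 is left with two neighbours, C7 and its own oxygen, and is drawn with a double bond to each. C8-C7 drops to a single bond. C3-C7 rises to a double bond.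

The reacting atoms are O4, C3, C7 and C8. They make a ring of four atoms at the transition state. O4 moves across that ring, from one carbon to the other.

My questions are these. Where do the atoms stand at the start of the stretch in which the bonds change? Where do they stand at its end? Where does the transition state lie? Do the two bonds to O4 change together or one after the other? How high is the barrier?

I need two conventions to read what comes. On bonds: bond orders are Wiberg bond orders in the IAO basis. On energies: unless something else is named, an energy here is an electronic energy at B3LYP-D3(BJ)/def2-SVP in the gas phase, and a barrier is counted from the minimum at the reactant end of the path.

I look at O4 at the start of the stretch, and at its distance to each of the two carbons. The calculation gives this point as follows: 1% into the stretch of the path in which the bonds change, the electronic energy at B3LYP-D3(BJ)/def2-SVP in the gas phase stands at 28.8 kcal/mol above the minimum at the reactant end of the path; C8-O4 is 2.22 Å long (bond order 0.03), C3-O4 is 1.48 Å long (0.89).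

Next I want the top of the path. In the calculation the transition state comes at 61% of the stretch of the path in which the bonds change. By the same calculation, judged by how far the bond changes have come, the transition state is late.

Then I go to the far end of the stretch and look at the same two distances again. There the small ring is the thing to check. The calculation finds that 97% into the stretch of the path in which the bonds change, the electronic energy at B3LYP-D3(BJ)/def2-SVP in the gas phase stands at 59.5 kcal/mol above the minimum at the reactant end of the path; C8-O4 is 1.46 Å long (bond order 0.83), C3-O4 is 2.37 Å long (0.06).

Now the sequence. I ask where each bond to O4 reaches its midpoint. For the bond to the carbonyl carbon, C3-O4 is half changed at 34% of the stretch of the path in which the bonds change. For the bond of the small ring, C8-O4 is half changed at 63% of that stretch. As for the order, along the path C8-O4 lags behind C3-O4.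

One question is left, the height. For the path itself the calculation gives a barrier of 70.6 kcal/mol in electronic energy above the minimum at the reactant end of the path at B3LYP-D3(BJ)/def2-SVP in the gas phase. On the same geometries the second calculation gives a barrier of 71.3 kcal/mol in electronic energy above the minimum at the reactant end of the path at ωB97M-V/def2-TZVP//B3LYP-D3(BJ)/def2-SVP in the gas phase.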